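Which bonds have to be made and broken between the labelled atoms in `COC(=O)[C:3]([C:2](C(C)C)=[CH2:5])=[N+:9]=[N-:6]>>COC(=O)[C:3]1=[C:2](C(C)C)[CH2:5][N:6]=[N:9]1`, and what does its barrier come to?

The step drawn here, read from left to right, is a 1,5-electrocyclisation of a vinyldiazo compound to a 3H-pyrazole.

C5-N6 has to be made. No bond has to be broken outright, and the rest of the change lies in bond orders. The reactant is one molecule, so let us read it atom by atom. C3 is the diazo carbon: it carries the methyl ester group, it is bonded to C2, and it is double-bonded to N9, which bears the positive formal charge as drawn. N9 is double-bonded in turn to N6, the terminal nitrogen, which bears the negative formal charge. C2 carries the isopropyl group and is double-bonded to C5, a methylene end with two hydrogens. The chain therefore runs C5, C2, C3, N9, N6, five atoms long, with a carbon at one end and a nitrogen at the other.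

Now the changes. C5-N6 forms between those two ends and closes the chain. C5-C2 drops to a single bond. C2-C3 rises to a double bond. C3-N9 drops to a single bond. N9-N6 is drawn as a double bond on both sides of the arrow. No hydrogen moves, and the ester and isopropyl groups keep their own bonds as drawn.

The product is a neutral five-membered ring of C3, C2, C5, N6 and N9, with both formal charges gone and C5 now a ring methylene bonded to N6.

Geometries from B3LYP-D3(BJ)/def2-SVP; on them electronic energies in the gas phase, barriers from the reactant at its lowest located minimum. From B3LYP/def2-SVP to B3LYP-D3(BJ)/def2-SVP this step's barrier goes from 26.1 kcal/mol to 25.9 kcal/mol: by -0.2 kcal/mol. For that change the class's median is -0.3 kcal/mol over 54 steps computed alike; eight of ten lie between -0.7 kcal/mol and -0.1 kcal/mol; this step lies inside that span. Between B3LYP/def2-SVP and B3LYP-D3(BJ)/def2-SVP the class's median move is small, -0.3 kcal/mol: on a next step of this class computed alike it is the allowance that counts: 0.4 kcal/mol around the barrier at B3LYP/def2-SVP with the median added, as in eight of ten or more of these steps. For this step too the sum came within the allowance: 25.8 kcal/mol, 0.1 kcal/mol from its barrier at B3LYP-D3(BJ)/def2-SVP.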